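`Fc1ccc([C:3](=[CH:4]/[CH:9]=[CH2:6])/[CH:1]=[CH:8]\[CH3:7])cc1`

Draw out `C=C/C=C(\C=C/C)c1ccc(F)cc1` and the centre of the molecule is C3, which carries the fluorophenyl ring and two unsaturated arms. One arm runs from C3 through C4 and C9 to C6, a methylene end. The other runs from C3 through C1 and C8 to C7, a methyl group. H7 is one of the three hydrogens on C7, and it is the atom that moves on both routes. Both routes break H7-C7, and they part over where H7 lands.

The one-seven hydrogen shift to EZ-alkenes delivers it to C6, the methylene end, and the new H7-C6 bond forms. C7-C8, C1-C3 and C4-C9 each rise to a double bond, while C8-C1, C3-C4 and C9-C6 each drop to a single bond. The drawn product, `C=C/C=C(\C=C/C)c1ccc(F)cc1`, is the same structure as the starting material, with the methyl and methylene ends traded. The one-five hydrogen shift to E-alkene delivers H7 to C4, the carbon next to C3, and the new H7-C4 bond forms. Here C7-C8 and C1-C3 rise to double bonds, C8-C1 and C3-C4 drop to single bonds, and the vinyl end at C9 and C6 stays out of the change. That gives `[CH2:7]=[CH:8]/[CH:1]=[C:3](\[CH2:4]C=C)c1ccc(F)cc1`, with a saturated carbon at C4.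

The forecaster reasoned that the one-five shift would have to bridge a fairly long gap between C7 and C4 in a compact ring. The forecaster pictured the whole chain from C7 to C6 curling into a helix that would bring H7 close to the methylene end. The forecaster argued that the one-seven product would keep the full run of conjugation, while the one-five product would give it up at C4. The forecaster expected that the one-seven shift would have the lower barrier, and it guessed a figure for the gap.

What follows is electronic energy at ωB97M-V/def2-TZVP on geometries from B3LYP-D3(BJ)/def2-SVP in the gas phase wherever nothing else is named, with each barrier counted from the reactant at its lowest located minimum. The blind forecast that the one-seven hydrogen shift to EZ-alkenes path would have the lower barrier holds: the barrier in electronic energy above the reactant at its lowest located minimum at ωB97M-V/def2-TZVP//B3LYP-D3(BJ)/def2-SVP in the gas phase on the one-five hydrogen shift to E-alkene path, 40.3 kcal/mol, is higher than that on the one-seven hydrogen shift to EZ-alkenes path, 27.1 kcal/mol. Now the size of the gap. The blind forecast of 8.0 kcal/mol for the gap by which the one-seven hydrogen shift to EZ-alkenes path would lie below the other, both barriers taken in electronic energy above the reactant at its lowest located minimum at ωB97M-V/def2-TZVP//B3LYP-D3(BJ)/def2-SVP in the gas phase, came out 5.2 kcal/mol too small.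

Next, H7 on its way across each transition state. By bond order is meant the Wiberg bond order in the IAO basis, by charge the IAO charge, at B3LYP-D3(BJ)/def2-SVP. For the one-seven hydrogen shift to EZ-alkenes, the optimised structure has H7-C6 at 1.37 Å and H7-C7 at 1.37 Å at the transition state of the one-seven hydrogen shift to EZ-alkenes path. At the transition state of the one-seven hydrogen shift to EZ-alkenes path, H7-C7 and H7-C6 are about equally far along. Turning to the one-five hydrogen shift to E-alkene, the optimised structure has H7-C4 at 1.46 Å and H7-C7 at 1.42 Å at the transition state of the one-five hydrogen shift to E-alkene path. H7-C7 and H7-C4 are about equally far along at the transition state of the one-five hydrogen shift to E-alkene path. The transition state is central in both paths.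

Side by side, the barrier in electronic energy above the reactant at its lowest located minimum at ωB97M-V/def2-TZVP//B3LYP-D3(BJ)/def2-SVP in the gas phase of the one-five hydrogen shift to E-alkene path lies 13.2 kcal/mol above that of the one-seven hydrogen shift to EZ-alkenes path. The one-seven hydrogen shift to EZ-alkenes path is favoured over the one-five hydrogen shift to E-alkene path, of the paths computed.

Now the one bond the two routes share. H7-C7 at the transition state of the one-seven hydrogen shift to EZ-alkenes path, 1.37 Å, is shorter than that bond at the transition state of the one-five hydrogen shift to E-alkene path, 1.42 Å. The two paths are about the same in the charge on H7 and the charge on C7, all at the transition state. The carbons that take up H7 carry -0.33 e on C6 at the transition state of the one-seven hydrogen shift to EZ-alkenes path and -0.22 e on C4 at the transition state of the one-five hydrogen shift to E-alkene path. For the products, the reaction energy in electronic energy between the separate, relaxed molecules of the two sides at ωB97M-V/def2-TZVP//B3LYP-D3(BJ)/def2-SVP in the gas phase on the one-seven hydrogen shift to EZ-alkenes path, 0.0 kcal/mol, is lower than that on the one-five hydrogen shift to E-alkene path, 4.1 kcal/mol. The barriers can be read once more on the method that supplied the geometries: the barrier in electronic energy above the reactant at its lowest located minimum at B3LYP-D3(BJ)/def2-SVP in the gas phase on the one-five hydrogen shift to E-alkene path, 37.3 kcal/mol, is higher than that on the one-seven hydrogen shift to EZ-alkenes path, 20.7 kcal/mol.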